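`C/[CH:1]=[CH:4]/[CH2:9][CH2:2]/[CH:5]=[CH:3]/c1cccnc1`

Six atoms carry everything in this step: C1, C4, C9, C2, C5 and C3, and at the saddle point they form a ring of six atoms with a boat shape. The starting material is `C/[CH:1]=[CH:4]/[CH2:9][CH2:2]/[CH:5]=[CH:3]/c1cccnc1`, an open chain. Reading along it: C1 bears the methyl group and is double-bonded to C4; C4 is joined to the methylene C9; C9 is joined to the methylene C2; C2 is joined to C5; C5 is double-bonded to C3, and C3 bears the pyridyl ring. The product is `C[C@@H:1]([CH:4]=[CH2:9])[C@H:3](c1cccnc1)[CH:5]=[CH2:2]`.

Bond bookkeeping from the drawings. C1-C3 forms, joining the two chain ends. C9-C2 breaks, the link between the two methylenes. C4-C9 rises to a double bond, and C2-C5 rises to a double bond too, which leaves two vinyl groups with C9 and C2 as their terminal carbons. C1-C4 drops to a single bond, C5-C3 drops to a single bond. C1 and C3 become stereocentres in the product, one with the methyl group, one with the pyridyl ring.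

Note to self on how the energies were obtained: the saddle point and the minima on both sides were optimised at B3LYP-D3(BJ)/def2-SVP, and every other level is a single point on those geometries.

Open questions. What does swapping the level do to the barrier of this one boat saddle point? Which way does each shift go, and by how much? And how high is the barrier at each level?

Convention to fix now: the level is B3LYP-D3(BJ)/def2-SVP in the gas phase and the energies are given in electronic energy, unless something else is named; a barrier is counted from the reactant at its lowest located minimum.

Shifts come ahead of the absolute values. For the M06-2X single points, in electronic energy in the gas phase, the change from B3LYP-D3(BJ)/def2-SVP to M06-2X/def2-TZVP//B3LYP-D3(BJ)/def2-SVP raises the barrier, counted from the reactant at its lowest located minimum, by 6.0 kcal/mol. For the ωB97X-D single points, in electronic energy in the gas phase, the change from B3LYP-D3(BJ)/def2-SVP to ωB97X-D/def2-TZVP//B3LYP-D3(BJ)/def2-SVP raises the barrier, counted from the reactant at its lowest located minimum, by 8.2 kcal/mol.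

Now the barriers themselves, same order of levels: on the geometries optimised at B3LYP-D3(BJ)/def2-SVP, the saddle point's and those of the minima on both sides, the barrier in electronic energy above the reactant at its lowest located minimum in the gas phase comes to 39.7 kcal/mol at B3LYP-D3(BJ)/def2-SVP, 45.7 kcal/mol at M06-2X/def2-TZVP and 47.9 kcal/mol at ωB97X-D/def2-TZVP.

The reaction energies, kept apart from the barriers. At the geometry's own level the calculation gives a 7.9 kcal/mol reaction energy in electronic energy between the separate, relaxed molecules of the two sides at B3LYP-D3(BJ)/def2-SVP in the gas phase. Next comes a 5.9 kcal/mol reaction energy in electronic energy between the separate, relaxed molecules of the two sides at M06-2X/def2-TZVP//B3LYP-D3(BJ)/def2-SVP in the gas phase. The remaining entry for my notes is a 6.0 kcal/mol reaction energy in electronic energy between the separate, relaxed molecules of the two sides at ωB97X-D/def2-TZVP//B3LYP-D3(BJ)/def2-SVP in the gas phase.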